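Look at today's reaction: `FC(F)(F)/[C:1]([CH:2]=[CH2:5])=[CH:6]\COC/[CH:7]=[CH:3]/C(F)(F)F>>FC(F)(F)[C:1]1=[CH:2][CH2:5][C@H:3](C(F)(F)F)[C@H:7]2COC[C@H:6]12`. As drawn, from left to right, this step is an intramolecular Diels-Alder reaction.

Which bonds have to be made, and which broken? Two new bonds form, C5-C3 and C6-C7. No bond breaks outright; four bonds change their order instead. C5-C2 drops to a single bond, C1-C6 drops to a single bond, C3-C7 drops to a single bond, and C2-C1 rises to a double bond.

Now, what do you have in the starting molecule? It is one open chain with no ring anywhere, and all six reacting carbons sit in it. C5 is a terminal methylene carbon, double-bonded to C2, which carries one hydrogen. C2 is joined by a single bond to C1. C1 carries a trifluoromethyl group and is double-bonded to C6. These four carbons, C5, C2, C1 and C6, make up the diene. C6 carries one hydrogen and a methylene group. That methylene is bonded to an oxygen, the oxygen to a second methylene, and that second methylene to C7. So the tether between C6 and C7 is three atoms long: methylene, oxygen, methylene. C7 and C3 are the two carbons of the remaining double bond, the dienophile. Each has one hydrogen, and C3 also carries the second trifluoromethyl group.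

What is new in the product? You now have two rings sharing the new C6-C7 bond. One is a six-membered carbocycle of C1, C2, C5, C3, C7 and C6, with its one double bond between C1 and C2. The other is a five-membered ring of C6, C7, the two methylenes and the oxygen. C3, C7 and C6 are stereocentres, each with one hydrogen. C5 is a ring methylene. The trifluoromethyl groups stand on C1, a ring alkene carbon, and on C3, a saturated ring carbon.

B3LYP-D3(BJ)/def2-SVP for energies, geometries and harmonic frequencies alike, an ideal gas at 298.15 K and 1 atm; in this class one molecule passes through the saddle point, and barriers count from the reactant at its lowest located minimum. The Gibbs free energy of activation is the electronic barrier plus the changes in zero-point energy and thermal enthalpy, plus the entropy term, which is minus the temperature times the change in entropy. In electronic energy 15.2 kcal/mol, in free energy 20.1 kcal/mol: this reaction's correction comes to +4.9 kcal/mol. One molecule keeps its translation and nearly all its rotation: the entropy term alone comes to +5.3 kcal/mol. In the 338 reactions counted for this class the median correction is +4.1 kcal/mol, four in five from +2.8 kcal/mol to +5.1 kcal/mol; here it lies inside that range. What to try on a further reaction of the class: add 4.1 kcal/mol, allow a margin of 1.3 kcal/mol; at least four cases in five stayed inside that. Here: 15.2 kcal/mol plus 4.1 kcal/mol makes 19.3 kcal/mol, against 20.1 kcal/mol computed: 0.8 kcal/mol apart, inside the margin.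

How often such an estimate holds was counted on some computed cases of the class; for further cases it may hold less often.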